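`COC(=O)O[C:9]1=[CH:3][C@H:2](c2ccccc2)[N:4]=[N:8][CH2:7]1>>COC(=O)O[C:9](/[CH:3]=[CH:2]/c1ccccc1)=[CH2:7].[N:4]#[N:8]`

`FC(F)[C:9]1=[CH:3][C@@H:2](c2ccccc2)[N:4]=[N:8][CH2:7]1>>FC(F)[C:9](/[CH:3]=[CH:2]/c1ccccc1)=[CH2:7].[N:4]#[N:8]`

Each of the two reactions drawn here, read from left to right, is a retro-Diels-Alder loss of dinitrogen from a 3,6-dihydropyridazine to a diene.

The one change between the two structures is the group on C9: in the methoxycarbonyloxy member that atom bears a methoxycarbonyloxy group, joined through an oxygen atom, and in the difluoromethyl member it bears a difluoromethyl group, joined through its carbon atom. Each reactant holds a ring of six atoms, four of them carbon and two nitrogen. Reading round the ring, C9 is joined to C3 by a double bond, C3 to C2, C2 to N4, N4 to N8 by a double bond, N8 to C7, and C7 back to C9. C2 carries a hydrogen atom and a phenyl group, and C7 is a methylene carbon. In both reactions the bonds C2-N4 and C7-N8 break, and no bond forms between atoms that were apart. N8-N4 rises to a triple bond. C2-C3 and C9-C7 each rise to a double bond, and C3-C9 drops to a single bond. The changed group stands on neither breaking bond: C9 keeps the same three neighbours throughout, lies next to C7, which loses its bond to N8, and is separated from C2 by C3. The products of each reaction are dinitrogen and an open-chain diene, with the methylene end at C7, the member's group on C9 and the phenyl group on C2, drawn trans across C2-C3.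

Both kinds of energy rest on the geometries computed at B3LYP-D3(BJ)/def2-SVP, and the harmonic frequencies are computed there too; two barriers that lie 1.0 kcal/mol or less apart count as too close to call; the zero of both barriers is the reactant at its lowest located minimum; the numbers compared are barriers at B3LYP-D3(BJ)/def2-SVP in the gas phase; the free energies are for 298.15 K, each molecule taken as an ideal gas at 1 atm.

In electronic energy the barrier is 8.6 kcal/mol for the methoxycarbonyloxy member and 6.1 kcal/mol for the difluoromethyl member; between the two lies a gap of 2.5 kcal/mol, the difluoromethyl member being the lower.

In free energy one finds a barrier of 6.3 kcal/mol for the methoxycarbonyloxy member and of 4.7 kcal/mol for the difluoromethyl member, a gap of 1.6 kcal/mol with the difluoromethyl member as the lower.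

Between electronic energy and free energy the two barriers move by -2.3 kcal/mol (the methoxycarbonyloxy member) and -1.4 kcal/mol (the difluoromethyl member): the gap (the difluoromethyl member's barrier less the methoxycarbonyloxy member's) goes from -2.5 kcal/mol to -1.6 kcal/mol and so moves by 0.9 kcal/mol.

With 315 pairs of 253 reactions of this class counted, the same change of the kind of energy moves a barrier by 1.8 kcal/mol in the median and a pair's gap by 0.4 kcal/mol, sizes without sign; eight of ten gaps move by 0.7 kcal/mol or less; where the gap is called in electronic energy, in 144 pairs, the order holds in free energy in 120, turns in none and is too close to call in 24; the count holds this pair too.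

As for a further pair of this class, what the gap is in electronic energy serves as the estimate in free energy, and 0.7 kcal/mol is what eight of ten keep within; against a gap's 0.4 kcal/mol, a barrier's own median move is 1.8 kcal/mol: twice as much or more; none of these numbers says how accurate the harmonic treatment is.

This pair's gap moves by 0.9 kcal/mol, beyond the 0.7 kcal/mol that eight of ten keep; the order of the two holds, with the difluoromethyl member the lower in electronic energy as in free energy.

How often such an estimate holds was counted on some computed cases of the class; for further cases it may hold less often.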